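A: Start with the ring in `CCO[C:5]1=[N:4][C@H:2](C)[CH2:6]1`. It has four atoms: C5, N4, C2 and C6. An ethoxy group sits on C5, a methyl group and a hydrogen sit on C2, and C6 is a methylene carbon between C5 and C2.

B: And what is drawn on the other side?

A: The whole step is `CCO[C:5]1=[N:4][C@H:2](C)[CH2:6]1>>CCO[C:5](/[N:4]=[CH:2]/C)=[CH2:6]`. On the right, C5 carries the ethoxy group, N4 and a methylene end, and C2 carries the methyl group and is joined to N4. As drawn, from left to right, this step is a four-electron ring opening of a 1-azetine.

B: Which bonds have to change?

A: C6-C2 breaks, so the ring opens. C6-C5 rises to a double bond, N4-C2 rises to a double bond, and C5-N4 drops to a single bond.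

B: Then three questions are open. How high is the saddle point between these two structures? What is the energy difference between the two sides? And how far do those numbers differ from level to level?

A: The level is B3LYP-D3(BJ)/def2-SVP in the gas phase and the energies are given in electronic energy, unless something else is named; a barrier is counted from the reactant at its lowest located minimum. The saddle point and the minima on both sides were optimised at that level, and every other level below is a single point on those geometries. For the ring opening the calculation finds a barrier in electronic energy above the reactant at its lowest located minimum at B3LYP-D3(BJ)/def2-SVP in the gas phase that comes to 33.7 kcal/mol. Beside it stands a reaction energy of -1.3 kcal/mol in electronic energy between the separate, relaxed molecules of the two sides at B3LYP-D3(BJ)/def2-SVP in the gas phase.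

B: What comes out at the next single point?

A: On those geometries the calculation yields a barrier in electronic energy above the reactant at its lowest located minimum at B3LYP-D3(BJ)/6-31G(d)//B3LYP-D3(BJ)/def2-SVP in the gas phase that comes to 34.5 kcal/mol. Its counterpart for the two sides is a reaction energy of 0.3 kcal/mol in electronic energy between the separate, relaxed molecules of the two sides at B3LYP-D3(BJ)/6-31G(d)//B3LYP-D3(BJ)/def2-SVP in the gas phase. As a shift, going from B3LYP-D3(BJ)/def2-SVP to B3LYP-D3(BJ)/6-31G(d)//B3LYP-D3(BJ)/def2-SVP, in electronic energy in the gas phase, moves the barrier, counted from the reactant at its lowest located minimum, by 0.9 kcal/mol, which counts as about the same.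

B: And the one after that, on the same geometries?

A: The step has a barrier in electronic energy above the reactant at its lowest located minimum at B3LYP/6-31G(d)//B3LYP-D3(BJ)/def2-SVP in the gas phase that comes to 34.8 kcal/mol. The two sides stand at a reaction energy of -0.1 kcal/mol in electronic energy between the separate, relaxed molecules of the two sides at B3LYP/6-31G(d)//B3LYP-D3(BJ)/def2-SVP in the gas phase. For the shift, going from B3LYP-D3(BJ)/def2-SVP to B3LYP/6-31G(d)//B3LYP-D3(BJ)/def2-SVP, in electronic energy in the gas phase, raises the barrier, counted from the reactant at its lowest located minimum, by 1.1 kcal/mol.

B: Now another name: what comes out there?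

A: The saddle point comes out with a barrier in electronic energy above the reactant at its lowest located minimum at PBE0-D3(BJ)/def2-SVP//B3LYP-D3(BJ)/def2-SVP in the gas phase that comes to 37.2 kcal/mol. The ring opening then carries a reaction energy of 4.3 kcal/mol in electronic energy between the separate, relaxed molecules of the two sides at PBE0-D3(BJ)/def2-SVP//B3LYP-D3(BJ)/def2-SVP in the gas phase. In terms of the shift, going from B3LYP-D3(BJ)/def2-SVP to PBE0-D3(BJ)/def2-SVP//B3LYP-D3(BJ)/def2-SVP, in electronic energy in the gas phase, raises the barrier, counted from the reactant at its lowest located minimum, by 3.6 kcal/mol.

B: One name remains. What are its two numbers and its shift?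

A: The calculation has a barrier in electronic energy above the reactant at its lowest located minimum at ωB97X-D/def2-SVP//B3LYP-D3(BJ)/def2-SVP in the gas phase that comes to 39.5 kcal/mol. With that comes a reaction energy of 4.9 kcal/mol in electronic energy between the separate, relaxed molecules of the two sides at ωB97X-D/def2-SVP//B3LYP-D3(BJ)/def2-SVP in the gas phase. Finally, going from B3LYP-D3(BJ)/def2-SVP to ωB97X-D/def2-SVP//B3LYP-D3(BJ)/def2-SVP, in electronic energy in the gas phase, raises the barrier, counted from the reactant at its lowest located minimum, by 5.8 kcal/mol.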